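`C[C@@H:7](c1ncco1)[C:2](=O)[CH:6]=[N+:1]=[N-:4]`

As drawn, C7 carries a methyl group, one hydrogen and an oxazole ring, and it is bonded to the carbonyl carbon C2; C2 in turn is bonded to C6, which bears one hydrogen and the diazo group. The step is `C[C@@H:7](c1ncco1)[C:2](=O)[CH:6]=[N+:1]=[N-:4]>>C[C@@H:7](c1ncco1)[CH:6]=[C:2]=O.[N:1]#[N:4]`. As drawn, from left to right, this step is a Wolff rearrangement. The oxazole is a five-membered ring with one oxygen and one nitrogen. Its link to the side chain runs from the ring carbon that lies between those two heteroatoms. C7 is a stereocentre, drawn with a defined configuration on both sides of the arrow. In the diazo group, N1 is bonded to C6 and carries the formal positive charge, while the terminal N4 carries the formal negative charge; the molecule as a whole is neutral. C2 bears its carbonyl oxygen by a double bond and has no hydrogen. Between reactant and products, one bond forms, two break and two change order. C7-C6 forms, and C7-C2 breaks, so that C7 changes its carbon partner from C2 to C6. C6-N1 breaks, which releases N1 and N4 from the organic fragment. C2-C6 rises to a double bond, and N1-N4 rises to a triple bond. The methyl group, the hydrogen on C7, the oxazole ring and the carbonyl oxygen on C2 take part in none of these changes. The products are two: the ketene `C[C@H:7]([CH:6]=[C:2]=O)c1ncco1`, whose new feature is the cumulated chain in which C2 stands doubly bonded to both C6 and its oxygen, with C6 now bearing C7 and its hydrogen, and dinitrogen, `N#N`, with no formal charge on either atom. Counted from the reactant at its lowest located minimum: electronic energies, gas phase, geometries from B3LYP-D3(BJ)/def2-SVP throughout. This step's barrier is 44.5 kcal/mol at B3LYP-D3(BJ)/def2-SVP and 38.7 kcal/mol at B3LYP-D3(BJ)/def2-TZVP: it moves by -5.8 kcal/mol. For that change the class's median is -5.7 kcal/mol over 101 steps computed alike; eight of ten lie between -6.2 kcal/mol and -4.9 kcal/mol; this step lies inside that span. A next step of this class computed alike: its barrier at B3LYP-D3(BJ)/def2-SVP plus the class's median, give or take 0.8 kcal/mol, is what to expect at B3LYP-D3(BJ)/def2-TZVP: it held in eight of ten or more of these steps. For this step the sum is 38.8 kcal/mol and the barrier at B3LYP-D3(BJ)/def2-TZVP 38.7 kcal/mol: 0.1 kcal/mol apart, within the allowance; without the median added the miss is 5.8 kcal/mol; this step is one of the 101 steps counted.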